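How high is the barrier in this step? The gold alkyne complex at its start and the vinyl gold cation at its end are these: `[Au+:4]<-1(<-[C:3]2N(C=CN2c2c(cccc2C)C)c2c(cccc2C)C)<-[C:7](CN[C:5](C2=C(CCCC2)[NH:6]C(/C=C/c2cc(OC)c(OC)cc2)=O)=[O:2])#[CH:1]1>>[Au:4](/[CH:1]=[C:7]1\C[NH+]=[C:5](C2=C(CCCC2)[NH:6]C(/C=C/c2cc(OC)c(OC)cc2)=O)[O:2]1)<-[C:3]1N(C=CN1c1c(C)cccc1C)c1c(cccc1C)C`. The step is the closure of a five-membered ring by an amide oxygen on a gold-bound alkyne. On the metal the drawing shows two ligands. In the starting complex Au4 holds a dixylyl imidazolylidene carbene, and the other ligand is the terminal alkyne, held side-on through C1 and C7. The origin of the energies and coordinates is a neural network potential named OrbMol v2. From C7 a methylene leads to a secondary amide nitrogen, and that nitrogen is bonded to C5, which carries O2 and a cyclohexene ring. The neighbouring alkene carbon of that ring bears a second amide nitrogen, which holds H6 and is acylated by a dimethoxycinnamoyl group. As drawn, C7-O2 forms while Au4-C7 breaks. The new ring at the end holds O2, C5, the nitrogen, the methylene and C7, and gold sits on C1 as a vinyl ligand with the carbene in place. The whole holds one positive charge, and the counterion was left out.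

The forecaster was given the structures, the type of step, the method and a remark on the start, and no number. The forecaster reasoned that the strongly donating carbene left gold less electrophilic than a phosphite-bound centre, although the cation still polarised the alkyne well, and that the xylyl flanks shielded the metal without interfering with the tether. It judged attack at C7 an exo closure in which the short methylene-amide tether placed O2 anti to gold at little cost in strain, with O2 made nucleophilic by donation from the amide nitrogen into C5 and a touch more from the cyclohexenyl group. As the bond formed, gold was pictured slipping from side-on toward a single bond to C1 while the positive charge moved onto the oxazolinium-like ring. The cost was placed in the loss of some gold-alkyne donation, the bending of the alkyne and, mistakenly, the rotation of the amide into a cis-like arrangement (the usual trans amide already holds O2 syn to the methylene), and it was judged moderate, as the charge stayed within one cation even with nothing around it in the gas phase to help. The forecaster weighed a strong carbon-oxygen bond, a strong gold-vinyl sigma bond and a charge spread over oxygen, C5 and nitrogen against the lost alkyne pi bond and the protonated nitrogen, and it judged the balance clearly downhill. It therefore expected an early to middling saddle point, with the distance from C7 to O2 still long and the distance from Au4 to C7 already stretched well beyond its side-on value, slippage running ahead of bond formation.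

C7-O2 is 2.11 Å at the saddle and 1.45 Å at the end, and Au4-C7 is 2.27 Å at the start, 2.59 Å at the saddle and 2.98 Å at the end. The forecast of 2.05 Å for C7-O2 in the transition structure turned out 0.06 Å too short, and for Au4-C7 in the transition state the guess came to 2.62 Å, 0.03 Å too long. At the saddle point Au4-C1 measures 2.11 Å; it is 2.21 Å at the start and 2.03 Å at the end, and at the transition state C1-C7 comes to 1.25 Å; it is 1.22 Å at the start and 1.31 Å at the end. At the transition state the angle Au4-C1-C7 comes to 98°; it is 77° at the start and 124° at the end, and at the transition state the angle C3-Au4-C1 is 176°, at the end 178°. OrbMol v2 was fitted to ωB97M-V/def2-TZVPD, and a small network taught at this level on like steps corrected the electronic energies. O2-C5 passes from 1.24 Å through 1.26 Å in the transition structure to 1.32 Å, and the contact H6···O2 is 1.8 Å at all three points. Counting starts at the starting minimum, in gas-phase electronic energy. This step has an 8.7 kcal/mol barrier. One initial conformer stands behind the barrier. The end lies 11.8 kcal/mol below the start, leaving a return barrier of 20.5 kcal/mol. On the barrier the forecaster offered 10.0 kcal/mol, which is 1.3 kcal/mol too high, and for end minus start the forecast stood at -15.0 kcal/mol, 3.2 kcal/mol too low.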